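`C[Si](C)(C)[N:6]=[N+:1]=[N-:4].C[C:8](C#N)=[CH2:3]>>C[Si](C)(C)[N:6]1[N:1]=[N:4][CH2:3][C@@:8]1(C)C#N`

`C[Si](C)(C)[N:6]=[N+:1]=[N-:4].C[C:8](C)=[CH2:3]>>C[Si](C)(C)[N:6]1[N:1]=[N:4][CH2:3][C:8]1(C)C`

Each of the two reactions drawn here, read from left to right, is a 1,3-dipolar cycloaddition of an azide to an alkene.

The single change between the two structures is one group on C8 of the alkene: a cyano group in the cyano member, a methyl group in the methyl member. The azide is the same molecule in both, trimethylsilyl azide, a chain of three nitrogen atoms N6, N1 and N4 with the silicon on N6. In both members C8 carries a further methyl group and is double-bonded to the methylene carbon C3. The alkene of the cyano member is methacrylonitrile, and that of the methyl member is isobutene. In both reactions two bonds form, N6-C8 and N4-C3. N6-N1 drops to a single bond, and C8-C3 drops to a single bond. The varied group is bonded directly to C8, an atom of the new bond N6-C8. Each product is a five-membered ring of N6, N1, N4, C3 and C8, a triazoline with a double bond between N1 and N4. The trimethylsilyl group is bonded to N6, and C8 is a quaternary carbon joined to N6 and C3. In the cyano member C8 bears a methyl and a cyano group, in the methyl member two methyl groups.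

Either member's barrier starts from the separated molecules; a gap is called only where it is larger than 1.0 kcal/mol; no structure is optimised anew in the solvent model: the geometries are the gas-phase ones; the barriers are told in electronic energy, all of them at B3LYP-D3(BJ)/def2-SVP. In the gas phase, the cyano member has a barrier of 14.4 kcal/mol and the methyl member one of 18.0 kcal/mol: the cyano member has the lower one, by 3.6 kcal/mol. The cyano member comes to a barrier of 15.6 kcal/mol in a conductor-like polarizable continuum model of toluene, the methyl member to one of 18.6 kcal/mol, a gap of 3.0 kcal/mol with the cyano member as the lower. From the gas phase to the conductor-like model of toluene the cyano member's barrier moves by +1.2 kcal/mol and the methyl member's by +0.6 kcal/mol; the gap, the methyl member's barrier less the cyano member's, goes from +3.6 kcal/mol to +3.0 kcal/mol: a move of 0.6 kcal/mol. Taking the counted pairs of the class together, 490 pairs of 505 reactions, a gap moves by 0.3 kcal/mol in the median where a barrier moves by 0.8 kcal/mol (sizes alone), and by 0.6 kcal/mol or less in eight pairs of ten; of the 278 pairs whose gap is called in the gas phase, the order is kept in the conductor-like model of toluene by 253, turned round by none and too close to call for 25; this pair is one of those counted. When a further pair of the class is taken up, the gap in the conductor-like model of toluene is usually found within 0.6 kcal/mol of the gap in the gas phase; the barriers themselves move at least twice as far: 0.8 kcal/mol in the median against 0.3 kcal/mol; these numbers are on the change of medium alone, not on how true the continuum model is. With 0.6 kcal/mol, the move of this pair's gap lies within the 0.6 kcal/mol that eight of ten keep; the order of the two holds, with the cyano member the lower in the gas phase as in the conductor-like model of toluene.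

How often such an estimate holds was counted on some computed cases of the class; for further cases it may hold less often.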